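A: Start from the reactant, `C=[C:7](/[N:6]=[CH:4]\N)[CH:1](C)[CH3:3]`. C7 carries a terminal methylene group, the nitrogen N6 and the isopropyl carbon C1. N6 is doubly bonded to C4, and C4 bears an amino group and one hydrogen.

B: And on the isopropyl side?

A: C1 holds two methyl groups. One of them is C3, with the hydrogen H3 that moves.

B: The products are `C=CC` and `C=C=NCN`. Which bonds have to change to get there?

A: C3-H3 breaks and C1-C7 breaks, while C4-H3 forms. C1-C3 rises to a double bond, which makes the propene. C7-N6 rises to a double bond and C4-N6 drops to a single bond, which leaves the cumulated fragment with an aminomethyl group on nitrogen.

B: Count the atoms that take part.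

A: H3, C3, C1, C7, N6 and C4. At the saddle point the reacting atoms form a ring of six atoms.

B: One molecule is cut into two, and two bonds are given up for one new bond to hydrogen. How high is the barrier, and where do the products lie?

A: The convention comes in here: the level is B3LYP-D3(BJ)/def2-SVP in the gas phase and the energies are given in electronic energy, unless something else is named; a barrier is counted from the minimum at the reactant end of the path. The optimised saddle point stands for a 71.7 kcal/mol barrier in electronic energy above the minimum at the reactant end of the path at B3LYP-D3(BJ)/def2-SVP in the gas phase.

B: And the far end of the path?

A: There the calculation finds a reaction energy of 40.2 kcal/mol in electronic energy between the minima at the two ends of the path at B3LYP-D3(BJ)/def2-SVP in the gas phase.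

B: What remains when the dispersion term is taken out?

A: The same structures then yield a 72.8 kcal/mol barrier in electronic energy above the minimum at the reactant end of the path at B3LYP/def2-SVP//B3LYP-D3(BJ)/def2-SVP in the gas phase. As for the term itself, at B3LYP-D3(BJ)/def2-SVP, in electronic energy, the D3(BJ) dispersion term lowers the barrier, counted from the minimum at the reactant end of the path, by 1.1 kcal/mol. The two ends are separated by a reaction energy of 38.3 kcal/mol in electronic energy between the minima at the two ends of the path at B3LYP/def2-SVP//B3LYP-D3(BJ)/def2-SVP in the gas phase.

B: Now the other functional with the other basis set.

A: Single points give a 75.5 kcal/mol barrier in electronic energy above the minimum at the reactant end of the path at M06-2X/def2-TZVP//B3LYP-D3(BJ)/def2-SVP in the gas phase, along with a reaction energy of 37.8 kcal/mol in electronic energy between the minima at the two ends of the path at M06-2X/def2-TZVP//B3LYP-D3(BJ)/def2-SVP in the gas phase.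

B: What is the shift in the barrier against the geometry's own level?

A: Set against B3LYP-D3(BJ)/def2-SVP, M06-2X/def2-TZVP//B3LYP-D3(BJ)/def2-SVP raises the barrier, counted from the minimum at the reactant end of the path, by 3.7 kcal/mol, both in electronic energy in the gas phase.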